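Which groups sit at the reacting atoms? The step as drawn is `FC(F)(F)[C:6]#[N+:5][S-:2].CC(C)N(C)[C:8]#[N:4]>>CC(C)N(C)[c:8]1[s:2][n:5][c:6](C(F)(F)F)[n:4]1`. As drawn, from left to right, this step is a 1,3-dipolar cycloaddition of a nitrile sulfide to a nitrile.

What does each reactant carry at its reacting ends? In the nitrile sulfide, C6 bears a trifluoromethyl group and is triply bonded to N5, which carries the formal positive charge. S2 is bonded to N5 alone, has no other substituent and carries the formal negative charge. In the nitrile, C8 bears a nitrogen with one methyl and one isopropyl group, and it is triply bonded to N4, a terminal atom with no substituent.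

What stands on the product side? There is one neutral molecule, with a five-membered ring of one sulfur, two nitrogens and two carbons, running through C8, S2, N5, C6 and N4.

Which bonds are new? Two bonds form: C6-N4 joins the carbon of the nitrile sulfide to the nitrogen of the nitrile, and S2-C8 joins the sulfur to the nitrile carbon.

Which are gone? No bond breaks as drawn. C6-N5 and N4-C8, triple on the reactant side, are ring bonds in the product. The formal charges on N5 and S2 are absent from the product as drawn.

Both levels are run on one set of geometries, from B3LYP-D3(BJ)/def2-SVP; each reaction energy is taken between the separate, relaxed molecules of the two sides; the energies are electronic, in the gas phase. This step's reaction energy reads -62.2 kcal/mol at B3LYP/def2-SVP and -69.1 kcal/mol at B3LYP-D3(BJ)/def2-SVP: the reaction energy shifts by -6.9 kcal/mol. In this class, with 61 steps counted, the shift has a median of -7.0 kcal/mol, eight of ten from -7.8 kcal/mol to -5.9 kcal/mol; among those counted, this step lies inside that span. On a further step of the class, the estimate of the reaction energy at B3LYP-D3(BJ)/def2-SVP is the value at B3LYP/def2-SVP less 7.0 kcal/mol, allowing 1.1 kcal/mol, as far as that span reaches from the median; that margin is on the change of level alone. For this step the rule yields -62.2 kcal/mol less 7.0 kcal/mol, that is -69.2 kcal/mol, against -69.1 kcal/mol at B3LYP-D3(BJ)/def2-SVP; the two values lie 0.1 kcal/mol apart, inside the margin.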